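Start at selenium. In `[CH2:2]=[C:8](C)[CH2:5][Se@:4](C)=[O:6]` the atom Se4 carries a methyl group, the oxygen O6, drawn with a double bond, and the methylene carbon C5. Next to C5 stands C8, which bears a second methyl group and is drawn with a double bond to the methylene end C2. Read along the skeleton, O6, Se4, C5, C8 and C2 make a chain of five atoms. The oxygen at one end and the methylene carbon at the other are the two atoms that the drawing joins in a new bond. The left-hand structure also carries a mark of configuration at Se4.

The whole change as drawn is `C[C:8](=[CH2:2])[CH2:5][Se@:4](C)=[O:6]>>C[C:8]([CH2:2][O:6][Se:4]C)=[CH2:5]`.

As drawn, from left to right, this step is a [2,3]-sigmatropic rearrangement of an allylic sulfoxide or selenoxide (the Mislow-Evans type).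

On the right-hand side C2 holds O6: C2-O6 forms. Se4 no longer holds C5: C5-Se4 breaks. Se4 keeps O6 and its methyl group, and Se4-O6 drops to a single bond. C2-C8 drops to a single bond, and C8-C5 rises to a double bond. C5 is now the methylene end, and the mark of configuration at Se4 is gone.

Here the level is B3LYP-D3(BJ)/def2-SVP in the gas phase, energies are told in electronic energy and a barrier is measured from the minimum at the reactant end of the path, save where something else is named. The bond orders are of Wiberg's kind, in the IAO basis.

How far apart do C2 and O6 stand at the point nearest the reactant end, and how long is C5-Se4 there? 1% of the way along the stretch of the path in which the bonds change, the electronic energy at B3LYP-D3(BJ)/def2-SVP in the gas phase lies 2.2 kcal/mol above the minimum at the reactant end of the path; C2-O6 measures 2.83 Å (bond order 0.04), C5-Se4 measures 2.09 Å (0.74).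

How high does the energy stand at the top of the path? The path crosses a barrier that comes to 9.9 kcal/mol in electronic energy above the minimum at the reactant end of the path at B3LYP-D3(BJ)/def2-SVP in the gas phase. Beside it stands a barrier that comes to 18.6 kcal/mol in electronic energy above the minimum at the reactant end of the path at ωB97M-V/def2-TZVP//B3LYP-D3(BJ)/def2-SVP in the gas phase.

Where does the transition state lie? 51% of the stretch of the path in which the bonds change lies before the transition state. The two forming and breaking bonds have made 41% of their change in bond order at the transition state, on average: by that measure (under 40% early, over 60% late) it is central; where it lies on the way, in per cent of the stretch, is another measure.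

The path has a single stage. The atoms to look at next are again C2, O6, C5 and Se4.

Which lengths and bond orders do C2-O6 and C5-Se4 have at a point on the product side of the transition state? 74% of the way along the stretch of the path in which the bonds change, the electronic energy at B3LYP-D3(BJ)/def2-SVP in the gas phase lies 4.3 kcal/mol above the minimum at the reactant end of the path; C2-O6 measures 1.77 Å (bond order 0.66), C5-Se4 measures 2.69 Å (0.18). The path goes on beyond the point at 74% of that stretch: the energy there is still 23.7 kcal/mol above the minimum at the product end of the path. The step comes with a -19.4 kcal/mol reaction energy in electronic energy between the minima at the two ends of the path at B3LYP-D3(BJ)/def2-SVP in the gas phase.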